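Start with what sits on the reacting atoms. In `Clc1ccccc1-[c:3]1[n:1][n:5][cH:6][n:2][n:8]1`, C3 carries a phenyl group with a chlorine on the ring carbon next to the link, and C6, across the ring, carries a hydrogen. In `CO[C:7]#[CH:11]`, C7 carries a methoxy group through its oxygen, and C11, the open end of the alkyne, carries a hydrogen. The one molecule drawn on the product side is `CO[C:7]1=[CH:11][C@H:6]2[N:5]=[N:1][C@:3]1(c1ccccc1Cl)[N:8]=[N:2]2`. As drawn, from left to right, this step is a Diels-Alder reaction of an azine with an alkyne.

The ring on the left side has six atoms, four nitrogens and two carbons, with the nitrogens in two adjacent pairs. Its partner is methoxyacetylene, a carbon-carbon triple bond with a methoxy group on one end. The product is a cage with two bridgehead carbons linked by three bridges of two atoms each.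

Two bonds form. C3-C7 is new and joins the carbon with the chlorophenyl group to the carbon with the methoxy group. C6-C11 is new and joins the two carbons that carry hydrogen. C3 and C6 become the bridgeheads, each with four single bonds. C7-C11, a triple bond on the left, is a double bond on the right. In the old ring, C3-N1, C3-N8, N5-C6 and N2-C6 each drop to a single bond, while N1-N5 and N8-N2 each rise to a double bond. No link between two atoms is gone on the right side.

For both reaction energies the reactant side's energy is taken off the product side's: a difference between the separate, relaxed molecules of the two sides; energies, geometries and harmonic frequencies alike come from B3LYP-D3(BJ)/def2-SVP, gas phase; the class is one in which two molecules become one; 298.15 K, every species an ideal gas at 1 atm; the entropy term means minus the temperature times the entropy of the product side less that of the reactant side, so lost entropy shows as a plus. A correction of +18.0 kcal/mol leads from this step's reaction energy of -48.8 kcal/mol in electronic energy to -30.8 kcal/mol in free energy. One molecule is left where two moved and turned freely, their lost motion now vibration: the entropy term alone comes to +15.8 kcal/mol; what is left of the correction, +2.2 kcal/mol, is zero-point energy and thermal enthalpy. Leaving the class aside and counting all 30,148 computed steps in which two molecules become one, none larger than 28 non-hydrogen atoms, +18.1 kcal/mol is the median correction, and from +16.0 kcal/mol to +19.8 kcal/mol lie four in five; where no class is known, the rule by the count of molecules serves: add 18.1 kcal/mol to the electronic reaction energy and keep a margin of 2.1 kcal/mol. The margin is too narrow for some kinds of joining, though, whose correction is only about 15 kcal/mol. Counting this class alone, 182 steps give a median correction of +17.7 kcal/mol, four in five between +15.7 kcal/mol and +19.3 kcal/mol; this step's own correction lies inside that range. For a further step of the class: add 17.7 kcal/mol to its electronic reaction energy to obtain the one in free energy; margin 2.0 kcal/mol, that range's farthest reach from its median, which covers at least four in five of the counted steps; the two margins come from how far the corrections scatter; the error of the level itself is in neither. For this step the estimate by the count of molecules is -30.7 kcal/mol, the computed value -30.8 kcal/mol: 0.1 kcal/mol away, inside the count's margin of 2.1 kcal/mol. The class's rule, worked likewise: -48.8 kcal/mol plus 17.7 kcal/mol gives -31.1 kcal/mol, and that lies 0.3 kcal/mol from the computed -30.8 kcal/mol, inside the class's margin of 2.0 kcal/mol; the nearer estimate is the one by the count of molecules.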